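Start with the bonds, by their labels, in this step: `CC1(C)CCC[C@]2([C@@]1(O2)/[CH:3]=[CH:9]/C(C)=O)C.[cH:5]1[cH:6][cH:8]o[cH:7]1>>O=C([C@@H:9]1[C@@H:7]2O[C@H:8]([C@H:3]1[C@]13C(CCC[C@]3(C)O1)(C)C)[CH:6]=[CH:5]2)C`. C9 and C3 belong to the substrate; C8, C6, C5 and C7 belong to the furan. C3-C8 forms and C9-C7 forms. Does any bond break outright? In the drawing none does. Instead, C9-C3 becomes single, C8-C6 and C5-C7 drop to single bonds in the furan ring, and C6-C5 rises to a double bond.

In kind, the step is a Diels-Alder reaction.

What sits on the reacting atoms? C9 carries the acetyl group, a carbonyl with a methyl on it. C3 carries a quaternary ring carbon. That carbon belongs to an epoxide fused to a six-membered carbocycle, and its neighbour in the carbocycle bears two methyl groups. On the furan, C8 and C7 are the carbons bonded to oxygen, and each has one hydrogen. You can see at once that the furan's two ends are equivalent as drawn, whereas the substrate's two ends differ. What does that difference do to the new bonds? And which partner gives electrons? The neural network potential OrbMol v2 provided both energies and geometries. The potential approximates ωB97M-V with def2-TZVPD. A small network taught on similar steps at the potential's target DFT level corrected geometries and energies alike.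

Now the transition state. Wiberg bond orders and charges are those of GFN2-xTB. Which is the longer there, C3-C8 or C9-C7? C9-C7 at the transition state, 2.39 Å, is longer than C3-C8, 1.95 Å. Turn to the bond orders: you find a C3-C8 bond order of 0.46 at the saddle point beside a C9-C7 bond order of 0.23. The old double bond of the substrate shows a C9-C3 bond order of 1.39. Around the furan ring you read a C8-C6 bond order of 1.28, a C6-C5 bond order of 1.52 and a C5-C7 bond order of 1.36.

Who gives electrons, then? The furan has given up electron density at the saddle point. On the other side, the substrate has taken up electron density at the transition state.

Compare the product, where the computed structure has C3-C8 measuring 1.57 Å at the product end and C9-C7 measuring 1.58 Å at the end of the path.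

How high is the step? The scale is gas-phase electronic energy, from the two partners' complex. The calculation returns a barrier of 33.5 kcal/mol. And where does the step finish? Its balance is an energy of reaction of 4.0 kcal/mol between the minima at either end. One arrangement and conformer of the partners was followed, and a lower one may exist.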